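On seeing `C/[C-:9]=C(\N)[N@+:6](C)(N)[CH:8](C)C>>C/[C:9](=C(\N)[N:6](C)N)[CH:8](C)C`, the forecaster thought of a shift of a saturated carbon from nitrogen to carbon across a three-atom unit. In the reactant C9 bears a formal negative charge and a methyl group, and it is doubly bonded to a central carbon. That central carbon carries an amino group and is joined to N6. N6 bears a formal positive charge, a methyl group, a second amino group and the isopropyl carbon C8. In the product C8 is bonded to C9, N6 is neutral, and the double bond from C9 to the central carbon is still drawn. C8-N6 breaks and C8-C9 forms in the same step, and the formal charges are gone.

The forecaster pictured C8 leaving N6 and bonding to C9 in a single concerted motion, in a bridged cyclic arrangement. The forecaster reasoned that the charge separation would be quenched and that a strong carbon-carbon bond would replace a weaker carbon-nitrogen bond, and it judged the step strongly exothermic. The forecaster expected a real barrier all the same, because a shift of this kind would be geometrically awkward.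

The forecaster reasoned that the secondary carbon C8 would be somewhat cation-like in the transition state. Its two methyl groups should stabilise that character, and that should favour an ion-pair-like transition state with both partial bonds long. The forecaster expected the forming bond C8-C9 to be somewhat longer than the breaking bond C8-N6, since a carbon-carbon bond should be longer than a carbon-nitrogen bond and this one would be only partly made. The forecaster thought the strong exothermicity would pull the transition state earlier. It reasoned that the constrained cyclic geometry would keep both bonds comparably developed, and it concluded that the transition state would be central.

The computed path supplies the numbers, one item at a time. In the calculation, the path has a single stage, with a single imaginary frequency of 405i cm-1 at its saddle point. Energies need a convention here: barriers are counted from the minimum at the reactant end of the path; unless something else is named they are given in electronic energy, in the gas phase, at M06-2X/def2-TZVP//B3LYP-D3(BJ)/def2-SVP. Over the whole step the calculation finds a reaction energy in electronic energy between the minima at the two ends of the path at M06-2X/def2-TZVP//B3LYP-D3(BJ)/def2-SVP in the gas phase that comes to -61.6 kcal/mol. The climb itself enters as a barrier in electronic energy above the minimum at the reactant end of the path at M06-2X/def2-TZVP//B3LYP-D3(BJ)/def2-SVP in the gas phase that comes to 42.6 kcal/mol. The blind forecast of 28.0 kcal/mol for the barrier in electronic energy above the minimum at the reactant end of the path at M06-2X/def2-TZVP//B3LYP-D3(BJ)/def2-SVP in the gas phase was 14.6 kcal/mol too low.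

Geometry is the next question, beginning with C8-N6, the bond that breaks. The optimised structures give C8-N6 measuring 1.53 Å at the reactant end of the path and C8-N6 measuring 2.23 Å at the transition state. The forecast of 2.15 Å for C8-N6 was 0.08 Å too short, which counts as a hit. The new bond C8-C9 is the other length to set out. The computed geometries contain C8-C9 measuring 1.53 Å at the product end of the path and C8-C9 measuring 2.55 Å at the transition state. The forecast of 2.25 Å for C8-C9 was 0.30 Å too short.

Electron bookkeeping comes next, and the terms need defining: by bond order is meant the Wiberg bond order in the IAO basis, by charge the IAO charge, at B3LYP-D3(BJ)/def2-SVP. The calculation assigns a charge of -0.41 e on C9 at the reactant end of the path and a charge of -0.30 e on C9 at the transition state. For the nitrogen end the pair is a charge of 0.12 e on N6 at the reactant end of the path and a charge of -0.04 e on N6 at the transition state. The migrating carbon shows a charge of 0.02 e on C8 at the reactant end of the path and a charge of 0.03 e on C8 at the transition state.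

How far each bond has come remains to be asked. The saddle point carries a bond order of 0.37 for C8-C9 and a bond order of 0.32 for C8-N6. C8-C9 has covered 36% of the way to its product bond order, and C8-N6 has covered 65% of the way to its product bond order. At the transition state, C8-C9 is less advanced than C8-N6, with a synchronicity of 0.71 at the transition state. The motion through the saddle point tells the same quantity from another side: of the stretching of the two forming and breaking bonds in the imaginary mode, C8-N6 makes up 78%. On average the two forming and breaking bonds stand at 50% of their change in bond order at the transition state. The blind forecast that the transition state would be central holds: this is a central transition state.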